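`[H]/[C-:3]=[C:1](/[NH2:6])[N+:9](=C)[CH:4]=C`

Before any number is asked for, which bonds have to be made and which broken? N6-C4 forms, while N6-C1 breaks and C4-N9 breaks. The whole step is `[H]/[C-:3]=[C:1](/[NH2:6])[N+:9](=C)[CH:4]=C>>C=[N:9][C:1]#[CH:3].C=[CH:4][NH2:6]`.

What do the drawn structures say about the starting molecule `[H]/[C-:3]=[C:1](/[NH2:6])[N+:9](=C)[CH:4]=C`? C1 carries the amino nitrogen N6 and is also bonded to the positively charged N9. N9 in turn holds C4, the inner carbon of a vinyl group, and a methylene group besides. C3, the neighbour of C1, bears the negative formal charge. The amino group therefore has to leave C1 and arrive at C4, and C4 has to let go of N9. The four atoms N6, C1, N9 and C4 are the ones involved, and at the saddle point the reacting atoms form a ring of four atoms. Two molecules come out: `[CH:3]#[C:1][N:9]=C`, in which C1-C3 is drawn as a triple bond, and `C=[CH:4][NH2:6]`, which carries the amino group on C4.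

What has to be settled before a barrier means anything? The convention of the energies, to begin with: unless something else is named, an energy here is an electronic energy at B3LYP-D3(BJ)/def2-SVP in the gas phase, and a barrier is counted from the minimum at the reactant end of the path. The saddle point and the minima on both sides of it were optimised at B3LYP-D3(BJ)/def2-SVP, and every other level named below is a single point on those geometries.

How high is the climb at the geometry's own level? The calculation gives a barrier in electronic energy above the minimum at the reactant end of the path at B3LYP-D3(BJ)/def2-SVP in the gas phase that comes to 38.7 kcal/mol. And where does the path end? The calculation gives a reaction energy in electronic energy between the minima at the two ends of the path at B3LYP-D3(BJ)/def2-SVP in the gas phase that comes to -34.3 kcal/mol.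

How far does the barrier move once the level is changed? Take the closest relative by name to start with. According to the calculation, going from B3LYP-D3(BJ)/def2-SVP to B3LYP/def2-SVP//B3LYP-D3(BJ)/def2-SVP, in electronic energy in the gas phase, moves the barrier, counted from the minimum at the reactant end of the path, by 0.3 kcal/mol, which counts as about the same. The end of the path at that level is a reaction energy in electronic energy between the minima at the two ends of the path at B3LYP/def2-SVP//B3LYP-D3(BJ)/def2-SVP in the gas phase that comes to -35.4 kcal/mol.

What happens with the next name on the list? Here the calculation finds that going from B3LYP-D3(BJ)/def2-SVP to M06-2X/def2-TZVP//B3LYP-D3(BJ)/def2-SVP, in electronic energy in the gas phase, moves the barrier, counted from the minimum at the reactant end of the path, by 0.2 kcal/mol, which counts as about the same. Its value for the end of the path is a reaction energy in electronic energy between the minima at the two ends of the path at M06-2X/def2-TZVP//B3LYP-D3(BJ)/def2-SVP in the gas phase that comes to -38.6 kcal/mol.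

One level remains to be questioned. For it the calculation finds that going from B3LYP-D3(BJ)/def2-SVP to ωB97M-V/def2-TZVP//B3LYP-D3(BJ)/def2-SVP, in electronic energy in the gas phase, lowers the barrier, counted from the minimum at the reactant end of the path, by 2.3 kcal/mol. The matching end of the path is a reaction energy in electronic energy between the minima at the two ends of the path at ωB97M-V/def2-TZVP//B3LYP-D3(BJ)/def2-SVP in the gas phase that comes to -37.6 kcal/mol.

What do the four barriers look like side by side? By the calculation, on the geometries optimised at B3LYP-D3(BJ)/def2-SVP, the saddle point's and those of the minima on both sides, the barrier in electronic energy above the minimum at the reactant end of the path in the gas phase comes to 38.7 kcal/mol at B3LYP-D3(BJ)/def2-SVP, 38.4 kcal/mol at B3LYP/def2-SVP, 38.4 kcal/mol at M06-2X/def2-TZVP and 36.4 kcal/mol at ωB97M-V/def2-TZVP.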